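Start at the reactant end of the path, with both molecules still whole and every bond as drawn. Written out with labels on the reacting atoms, the step is `C/[N+:5]([O-:2])=[CH:3]/c1ccccc1Cl.N#CC[C:6]#[CH:4]>>C[N:5]1[O:2][CH:4]=[C:6](CC#N)[C@@H:3]1c1ccccc1Cl`. The step drawn here, read from left to right, is a 1,3-dipolar cycloaddition of a nitrone to an alkyne.

Take the nitrone on the left. N5 carries a methyl group and the positive charge, O2 sits on N5 with the negative charge, and C3 is double-bonded to N5, holding one hydrogen and an aromatic ring with a chlorine ortho to C3. The alkyne has its triple bond between C4 and C6. C4 is the terminal carbon with its hydrogen, and C6 carries a methylene group that ends in the cyano group.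

Reading across the arrow, two bonds form: C3-C6 and O2-C4. O2 ends up on the carbon with the hydrogen, and C3 on the carbon with the methylene arm. The product holds a five-membered ring made of N5, O2, C4, C6 and C3. C3-N5 drops to a single bond, C4 and C6 are left joined by a double bond, and the formal charges on N5 and O2 are gone. C3 now holds four different groups, and the product is drawn with one set configuration there. The cyano group and the chlorine stay as they are.

That is the drawing. The calculation has to tell me how those two new bonds grow and what the trip costs. Unless the sentence names something else, read every energy as electronic energy at B3LYP-D3(BJ)/def2-SVP in the gas phase and every barrier as measured from the complex of the two partners. Bond orders are Wiberg bond orders in the IAO basis.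

Keep an eye on C3-C6 and O2-C4 on the way up: 24% into the stretch of the path in which the bonds change, the electronic energy at B3LYP-D3(BJ)/def2-SVP in the gas phase stands at 15.7 kcal/mol above the complex of the two partners; C3-C6 is 2.45 Å long (bond order 0.14), O2-C4 is 2.19 Å long (0.19). Where does the transition state lie on that stretch? The transition state is reached at 42% of the stretch of the path in which the bonds change. How far have the two forming bonds come at that point? The two forming bonds have made 33% of their change in bond order at the transition state, on average: by that measure (under 40% early, over 60% late) it is early; where it lies on the way, in per cent of the stretch, is another measure. What does it take to reach that top? The climb to the transition state comes out as a 19.3 kcal/mol barrier at B3LYP-D3(BJ)/def2-SVP in the gas phase, in electronic energy, above the complex of the two partners. Beside it stands a 21.3 kcal/mol barrier at ωB97M-V/def2-TZVP//B3LYP-D3(BJ)/def2-SVP in the gas phase, in electronic energy, above the complex of the two partners.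

Do C3-C6 and O2-C4 change one after the other, or in step? Along the path O2-C4 and C3-C6 change together. The path runs in one stage.

Look again at C3-C6 and O2-C4 on the other side of the top: 99% into the stretch of the path in which the bonds change, the electronic energy at B3LYP-D3(BJ)/def2-SVP in the gas phase stands at 27.2 kcal/mol below the complex of the two partners; C3-C6 is 1.60 Å long (bond order 0.92), O2-C4 is 1.42 Å long (1.01). At 99% of that stretch the path is not yet at its end: the energy there lies 9.4 kcal/mol above the minimum at the product end of the path. The step as drawn comes to a -36.6 kcal/mol reaction energy at B3LYP-D3(BJ)/def2-SVP in the gas phase, in electronic energy, between the minima at the two ends of the path.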